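Let us begin with what the drawing tells us. The reactant, `C[Si](C)(C)[C:7]1=[CH:3][CH2:9][CH:4]=[CH:1][CH2:10]1`, is a six-membered ring with two carbon-carbon double bonds, one between C7 and C3 and one between C4 and C1. The trimethylsilyl group sits on C7, and it is the only substituent on the ring. Next to C7 stands C10, a methylene carbon that carries H10, and C10 is also bonded to C1. The other methylene carbon is C9, which carries H9 and lies between C3 and C4. So the two methylene carbons stand opposite each other in the ring, and the silyl group sits next to only one of them.

The products are `C[Si](C)(C)[c:7]1[cH:3][cH:9][cH:4][cH:1][cH:10]1` and `[H][H]`. We can read the main changes straight off the two drawings: H9-H10 forms, H9-C9 breaks and C10-H10 breaks. That makes two bonds broken and one bond formed, and the two hydrogens leave as one molecule.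

What should we look for, going in with the structures alone? The forecaster reasoned that H9-C9 and C10-H10 are equivalent apart from the remote silyl group. It expected any difference between them to be tiny, and it judged that the two would change together. The forecaster argued that both carbon-hydrogen bonds must be stretched before the new bond is well developed. The forecaster expected that stretching to set the height of the barrier, and it guessed a figure for it. The forecaster pictured the transition state in the middle of the path, and it expected a single concerted stage.

Now we can walk the path, and we need a word on the numbers. Throughout, energies are given in electronic energy at B3LYP-D3(BJ)/def2-SVP in the gas phase, unless something else is named, and a barrier is counted from the minimum at the reactant end of the path. Also, the bond orders are of Wiberg's kind, in the IAO basis.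

Let us stop on the way up. The three bonds to watch are H9-H10, H9-C9 and C10-H10. 26% into the stretch of the path in which the bonds change, the electronic energy at B3LYP-D3(BJ)/def2-SVP in the gas phase stands at 41.9 kcal/mol above the minimum at the reactant end of the path; H9-H10 is 1.18 Å long (bond order 0.26), H9-C9 is 1.40 Å long (0.62), C10-H10 is 1.39 Å long (0.63).

How high is the top of the path? The calculation gives a 44.7 kcal/mol barrier in electronic energy above the minimum at the reactant end of the path at B3LYP-D3(BJ)/def2-SVP in the gas phase. Right beside it stands a 48.0 kcal/mol barrier in electronic energy above the minimum at the reactant end of the path at ωB97M-V/def2-TZVP//B3LYP-D3(BJ)/def2-SVP in the gas phase. The blind forecast of 44.0 kcal/mol for the barrier in electronic energy above the minimum at the reactant end of the path at B3LYP-D3(BJ)/def2-SVP in the gas phase lies 0.7 kcal/mol under the calculated value and counts as a hit.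

And where along the path do we find that top? The transition state lies at 36% of the stretch of the path in which the bonds change. As to the position of the saddle point, the blind forecast that the transition state would be central holds: judged by how far the bond changes have come, the transition state is central. At that saddle point, H9-C9 and C10-H10 are about equally far along at the transition state.

Now let us take the two carbon-hydrogen bonds over the whole walk. Do they move one after the other, or as a pair? Along the path H9-C9 and C10-H10 change together. Taking each bond at its midpoint, H9-C9 is half changed at 35% of the stretch of the path in which the bonds change, and C10-H10 is half changed at 35% of that stretch. On the sequence, the blind forecast that the two bonds would change together along the path is left without a verdict here.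

We walk on past the top toward the product end of the path. Look again at the same three bonds, this time with the two products in mind. 95% into the stretch of the path in which the bonds change, the electronic energy at B3LYP-D3(BJ)/def2-SVP in the gas phase stands at 21.0 kcal/mol above the minimum at the reactant end of the path; H9-H10 is 0.77 Å long (bond order 0.93), H9-C9 is 2.10 Å long (0.05), C10-H10 is 2.09 Å long (0.05).

For the profile as a whole, the blind forecast that the path would run in one stage holds: along the path the bonds change in one stage.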